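Student: How high is the barrier for `C1[C@H]([C@@H](c2ccccc2)[N:7](CCC)CO1)Oc1ccccc1.CNC(=O)[CH2:9][Cl:2]>>CCC[N@+:7]1([CH2:9]C(=O)NC)COC[C@@H](Oc2ccccc2)[C@H]1c1ccccc1.[Cl-:2]`, and how far apart are N7, C9 and Cl2 at the transition state?

Tutor: The forecaster saw only these structures and pictured the lone pair on N7 attacking C9 from the back, with chloride leaving in the same act. What happens here is an SN2 attack on an alkyl halide by a tertiary amine. Read the drawing with me. N7-C9 forms and C9-Cl2 breaks. In the product, N7 carries four carbon substituents and a formal positive charge, and Cl2 stands apart as chloride.

Now follow the forecaster's reasoning on the energy. It reasoned that two neutral molecules forming an ion pair would have to pay for the separating charges. The forecaster judged N7 a poor nucleophile for a tertiary amine. It argued that the neighbouring ring oxygen would draw density away from the lone pair, and that the phenyl group would obstruct the approach. The forecaster expected some help from the amide carbonyl next to C9. It assumed that joining two molecules into one would add a free-energy cost to the electronic barrier. The forecaster reached one figure for the barrier from these points.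

The geometry came next. The forecaster expected C9-Cl2 to be stretched well beyond its normal length. It reasoned that the amide hydrogen would lean toward the departing chloride and favour this stretch. The forecaster thought N7-C9 would be clearly formed. It expected that bond to be somewhat longer than in an unhindered case, because the approach would be obstructed.

Now let us turn to the calculation. The neural network potential OrbMol v2 produced energies and geometries. Gas-phase free energy (298 K and 1 atm, Grimme's treatment of low modes) is meant, counted from the separated molecules, save where noted. Your first question has a direct answer: the computation shows a barrier that comes to 42.1 kcal/mol. The blind forecast of 35.0 kcal/mol for the barrier turned out 7.1 kcal/mol too low. The path began from a single initial conformer.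

Your second question concerns the saddle point itself. Bond orders (Wiberg) and charges come from GFN2-xTB. The two changing bonds show an N7-C9 bond order of 0.41 in the transition state and a C9-Cl2 bond order of 0.45. The three reacting atoms stand with N7-C9-Cl2 at 161° at the saddle point.

Now we can take the distances one bond at a time. The new bond shows an N7-C9 distance of 1.51 Å at the path's product end and an N7-C9 distance of 1.99 Å in the transition state. The guess of 2.02 Å for N7-C9 lay 0.03 Å too long. The breaking bond has C9-Cl2 at 1.79 Å at the reactant end of the path and a C9-Cl2 distance of 2.41 Å in the transition state. The forecast of 2.40 Å for C9-Cl2 was 0.01 Å too short. The potential approximates ωB97M-V with def2-TZVPD.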